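How high is the barrier when an aryl group on a boronate passes to a palladium centre that already holds a heavily substituted thiophene? The step is drawn here: `[Pd+:5](<-[P:1](C(C)C)(C(C)C)C(C)C)([c:3]1cc(sc1-c1ccnc2[nH]ccc12)C(N[C@H](CCCN)c1ccccc1)=O)<-[OH:4][B-:2]([c:6]1ccc(cc1)F)(O)O>>[Pd:5](<-[P:1](C(C)C)(C(C)C)C(C)C)([c:6]1ccc(cc1)F)([c:3]1c(sc(c1)C(N[C@@H](c1ccccc1)CCCN)=O)-c1c2c([nH]cc2)ncc1)<-[OH:4][B:2](O)O`

In kind, the step is a transmetalation from a bound boronate. On the left of the arrow, Pd5 carries a formal positive charge and holds a thiophene ring through C3. The ring carbon beside C3 bears a fused pyrrole and pyridine pair, attached through its pyridine ring. On the far side of the sulfur, the thiophene bears an amide whose nitrogen leads to a stereogenic carbon with a phenyl ring and a chain of methylene groups ending in an amine. The origin of the energies and geometries is OrbMol v2, which is a neural network potential. The phosphine is triisopropylphosphine, bound through P1. The arrow from O4 ties the metal to boron: O4 is a hydroxy oxygen on B2, which carries a formal negative charge, further hydroxy groups and a fluorophenyl ring attached through C6. At the start C6 is bound to B2 and already reaches the fourth site on Pd5. C6 leaves B2 for Pd5. Beyond the arrow, B2 carries oxygens alone, and O4 still sits on the metal.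

The drawing leaves the shape open. How far does C6 lie from Pd5 and from B2 at each point? Which atoms face each other around the metal? How far has B2 travelled towards its final geometry at the top of the barrier, and how firmly does P1 stay attached?

In the starting form Pd5-C6 is 2.32 Å, at the top of the barrier 2.15 Å, in the final form 2.03 Å. C6-B2 is 1.65 Å in the starting form and 1.96 Å at the top of the barrier. Around Pd5, C6 faces P1 and O4 faces C3 at the top of the barrier. The angle C3-Pd5-O4 is 172° in the starting form, 169° at the top of the barrier and 172° in the final form. The angle C3-Pd5-C6 runs from 103° through 91° at the top of the barrier to 85°. In the starting form the total of the angles between the oxygens at B2 is 329°, at the top of the barrier 341°, in the final form 360°. At the top of the barrier Pd5-P1 stands at 2.36 Å; it is 2.30 Å in the starting form and 2.43 Å in the final form. The potential aims to copy ωB97M-V with def2-TZVPD. The energies come next, and they answer the opening question. The measure is gas-phase electronic energy, from the first minimum, unless noted. The step carries a barrier of 8.9 kcal/mol in electronic energy and a barrier of 7.2 kcal/mol in free energy at 298 K, Grimme's treatment of low modes. One initial conformer underlies the barrier. The same summit gives 12.5 kcal/mol in electronic energy for the reverse step. The step ends 3.6 kcal/mol below its start in electronic energy, and in free energy at 298 K the end lies at -5.8 kcal/mol against the start. The remaining steps of the cycle were not computed.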